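Note to self, start from the drawing and the groups on and next to the reacting atoms: `CC1(N)N[C:7](C)(C)[C:2]1(C)[OH:6]>>CC(N)(N[CH:7](C)C)[C:2](C)=[O:6]`. A class here gathers steps in which the same bonds change; in this step a carbon-hydrogen bond forms, a carbon-carbon bond breaks, a hydrogen-oxygen bond breaks and a carbon-oxygen single bond becomes a double bond; its fellow members are steps that start from one molecule, from two public data sets, recomputed here. For the class it counts which bonds change and which of them share an atom, nothing else in the molecule; no member has more than 10 non-hydrogen atoms. The reactant is a saturated four-membered ring of three carbons and one nitrogen, with a hydroxyl group on one ring carbon. C7 bears two methyl groups and no hydrogen, and it is bonded to the ring nitrogen and to C2. C2 bears one methyl group and the hydroxyl group, which is O6 with H6 on it. The fourth ring member is an unlabelled carbon between C2 and the ring nitrogen, and it bears a methyl group and an amino group. The ring nitrogen carries one hydrogen. Worth writing down the connectivity of the atoms in play: H6 sits on O6, O6 on C2, and C2 on C7, which puts C7 two bonds from O6. Now the changes. C7-C2 breaks, and the ring of the drawing is lost with it. O6-H6 breaks and C7-H6 forms. C2-O6 rises to a double bond. At the saddle point, C7, C2, O6 and H6 form a ring of four atoms. The product is an open chain with two new features: C2 is a ketone carbon bearing O6 as its carbonyl oxygen, and C7 bears the former H6 beside its two methyl groups, which makes an isopropyl group on the nitrogen. B3LYP-D3(BJ)/def2-SVP, gas phase, for energies, geometries and harmonic frequencies alike; in this class one molecule passes through the saddle point, and both barriers count from the minimum at the reactant end of the path. Vibrations keep half a quantum each even at absolute zero: the zero-point energy; its change on the way to the saddle point goes into the barrier. This step has an electronic barrier of 72.7 kcal/mol; with zero-point energy it stands at 68.5 kcal/mol: a correction of -4.2 kcal/mol. 191 steps counted for the class: a median correction of -4.9 kcal/mol, four in five between -5.7 kcal/mol and -3.9 kcal/mol; this step's correction lies inside that range. With only the electronic barrier of a further step in hand: take off 4.9 kcal/mol, keep 1.0 kcal/mol as margin; at least four of five counted steps lay inside. For this step the median correction gives 67.8 kcal/mol, the computed barrier 68.5 kcal/mol: a gap of 0.7 kcal/mol, inside the margin.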